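Which bonds change in the step `N#CC[N:5]=[N+:2]=[N-:7].C[C:8](CO)=[CH2:9]>>C[C@:8]1(CO)[N:5](CC#N)[N:2]=[N:7][CH2:9]1`, and how high is its barrier?

The azide chain runs N5, N2, N7, and its one substituent is a cyanomethyl group on N5. N2 bears the formal positive charge and N7 the formal negative charge, and N7 is the bare end of the chain. The alkene has two unequal ends: C8 carries a methyl group and a hydroxymethyl group, while C9 is a methylene end with two hydrogens. In each molecule a methylene carbon separates the reacting atoms from the polar end of the substituent, the cyano group in the azide and the hydroxyl group in the alkene, and neither of these two groups takes part in any bond change.

The product as drawn tells how the two molecules are joined. Its ring has five atoms: N5, N2, N7, C9 and C8. N5-C8 forms between the substituted nitrogen and the substituted carbon, and N7-C9 forms between the bare nitrogen end and the methylene end. Both new bonds form in the same step. N5-N2 drops to a single bond, and C8-C9 drops to a single bond. N2-N7 is drawn as a double bond in the azide and in the product. The formal charges of the azide are gone in the product. N5 now has three single bonds, to N2, to C8 and to the carbon of its cyanomethyl group. C8 carries four different groups in the product: methyl, hydroxymethyl, N5 and C9. At the saddle point the reacting atoms form a ring of five atoms.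

How high the barrier of this step stands is a matter for the calculation.

Energies are electronic, at B3LYP-D3(BJ)/def2-SVP; the barrier is counted from the complex of the two partners; each number in a solvent rests on single points at the gas-phase geometries and is set against the gas phase; 0.5 kcal/mol or less counts as about the same. The calculation finds a barrier of 18.6 kcal/mol in the gas phase for this cycloaddition. For acetonitrile, the conductor-like model lowers the barrier by 1.5 kcal/mol; SMD lowers it by 1.9 kcal/mol. For toluene, the conductor-like model lowers the barrier by 0.8 kcal/mol; SMD lowers it by 1.4 kcal/mol. Of the two solvents in the conductor-like model, acetonitrile gives the lower barrier, by 0.7 kcal/mol. Charges are IAO charges. The labelled atoms are the two azide ends N5 and N7, the middle nitrogen N2, and the alkene carbons C8 and C9; at them N5-C8 and N7-C9 form, while N5-N2 and C8-C9 drop to single bonds. Signs aside, the labelled atoms bear 0.18 e less charge at the transition state than at the reactant end of the path. Of every 100 steps computed alike whose labelled atoms bear over 0.10 e less charge, signs aside, at the transition state, acetonitrile in the conductor-like model lowers the barrier in 31, leaves it about the same in 37 and raises it in 32: this step is one of the 31 with the lower barrier; in SMD acetonitrile lowers this step's barrier.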